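`[H]/N=[C:5](\N)[CH2:3]/[N:7]=[N:6]/C`

I begin with the bonds. C5-N7 forms. C3-C5 breaks. Those are the two changes that the drawings show, and I write the step out as `[H]/N=[C:5](\N)[CH2:3]/[N:7]=[N:6]/C>>[H]/N=[C:5](N)/[N+:7](=[N:6]\C)[CH2-:3]`.

What does that mean for the skeleton? In `[H]/N=[C:5](\N)[CH2:3]/[N:7]=[N:6]/C` the amidine carbon C5 is bonded to the methylene carbon C3, and C3 is bonded to the azo nitrogen N7. The amidine group moves from C3 to its neighbour N7. In `[H]/N=[C:5](N)/[N+:7]([CH2-:3])=[N:6]\C` N7 is drawn with a positive formal charge, and C3 is a terminal methylene with a negative formal charge. N7 is still attached to N6, which still carries its methyl group.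

Which atoms are tied up at the saddle point? C5, C3 and N7 form a three-membered ring there. N6 lies outside that ring, and the N7-N6 bond belongs to the changing bonds all the same.

Now the energy questions. How high is the barrier for this shift? How does the product compare in energy with the reactant? And how does each answer depend on the level chosen? Before any value I fix the convention: the level is B3LYP-D3(BJ)/def2-SVP in the gas phase and the energies are given in electronic energy, unless something else is named; a barrier is counted from the minimum at the reactant end of the path.

I take the geometry's own level to start with. For the shift of the amidine group the calculation finds a 66.1 kcal/mol barrier in electronic energy above the minimum at the reactant end of the path at B3LYP-D3(BJ)/def2-SVP in the gas phase. Between the end points there is a reaction energy in electronic energy between the minima at the two ends of the path at B3LYP-D3(BJ)/def2-SVP in the gas phase that comes to 30.2 kcal/mol.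

Next, single points on those optimised structures. The climb comes out as a 67.1 kcal/mol barrier in electronic energy above the minimum at the reactant end of the path at B3LYP/def2-SVP//B3LYP-D3(BJ)/def2-SVP in the gas phase. Beside it stands a reaction energy in electronic energy between the minima at the two ends of the path at B3LYP/def2-SVP//B3LYP-D3(BJ)/def2-SVP in the gas phase that comes to 32.0 kcal/mol.

Then the third level. I get a 71.4 kcal/mol barrier in electronic energy above the minimum at the reactant end of the path at ωB97M-V/def2-TZVP//B3LYP-D3(BJ)/def2-SVP in the gas phase. The two minima are separated by a reaction energy in electronic energy between the minima at the two ends of the path at ωB97M-V/def2-TZVP//B3LYP-D3(BJ)/def2-SVP in the gas phase that comes to 37.0 kcal/mol. As for the shift against the geometry's own level, going from B3LYP-D3(BJ)/def2-SVP to ωB97M-V/def2-TZVP//B3LYP-D3(BJ)/def2-SVP, in electronic energy in the gas phase, raises the barrier, counted from the minimum at the reactant end of the path, by 5.3 kcal/mol.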